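Groups at the reacting atoms in `N[C:8]1=[CH:1]C[CH:4]=[N:3]N1>>N[C:8]12N[N:3]1[CH:4]1C[CH:1]12`: C8 carries an amino group and a ring nitrogen that bears a hydrogen, C1 and C4 each carry one hydrogen and each sit next to the ring methylene, and N3 is bonded to that same ring nitrogen.

The bonds that change in this step: a carbon-carbon bond forms, a carbon-nitrogen bond forms, a carbon-carbon double bond becomes a single bond and a carbon-nitrogen double bond becomes a single bond; the members of its class, steps that start from one molecule, drawn from a public data set and recomputed here, share this pattern. The class takes in which changing bonds share an atom and leaves out all else in a structure; in size the members go up to 9 non-hydrogen atoms.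

The reactant is one six-membered ring with two double bonds, C8-C1 and C4-N3; the methylene links C1 to C4, and the ring nitrogen links C8 to N3. C4-C1 forms across the methylene, and C8-N3 forms across the ring nitrogen. C8-C1 drops to a single bond and C4-N3 drops to a single bond. At the saddle point C8, C1, C4 and N3 form a ring of four atoms. The product has two new three-membered rings: one of C1, C4 and the methylene, the other of C8, N3 and the ring nitrogen. C8 now bears the amino group, the ring nitrogen, N3 and C1, and no hydrogen; C1 bears C4, C8, the methylene and one hydrogen; C4 bears C1, N3, the methylene and one hydrogen; N3 bears C8, C4 and the ring nitrogen.

Barriers from the minimum at the reactant end of the path, in electronic energy, in the gas phase, on geometries optimised at B3LYP-D3(BJ)/def2-SVP. At B3LYP/def2-SVP this step's barrier is 86.6 kcal/mol, at B3LYP-D3(BJ)/def2-SVP 87.3 kcal/mol: a move by +0.7 kcal/mol. The class's own record, 91 steps computed alike: a median move of -0.4 kcal/mol, eight of ten from -1.6 kcal/mol to +0.5 kcal/mol: this step lies over the upper end of that span. The class's median move is small, -0.4 kcal/mol, so it is the allowance that counts; for a next step of this class computed alike, add the class's median to its barrier at B3LYP/def2-SVP and allow 1.2 kcal/mol either way for the barrier at B3LYP-D3(BJ)/def2-SVP: of the steps counted, eight of ten or more bear that out. Taken as it is, this step's barrier at B3LYP/def2-SVP misses the one at B3LYP-D3(BJ)/def2-SVP by 0.7 kcal/mol; adding the median gives 86.2 kcal/mol and leaves 1.1 kcal/mol: within the allowance; for this one step adding the median widens the miss; the allowance is the greater distance from the median to an end of the span, so a step past the end nearer the median may still lie within it. The 91 steps counted include this step.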